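Question: when `[H]/N=N\[CH:2](C)[NH2:4]` hands two hydrogens to `C[C:9]#[N:7]`, how high is the barrier of this step at each level of theory, and how far do the numbers differ from level to level?

At the saddle point the reacting atoms form a ring of six atoms: C2, H2, C9, N7, H4 and N4. Around this ring two bonds form and two break. H2 leaves carbon for carbon: C2-H2 breaks and C9-H2 forms. H4 leaves nitrogen for nitrogen: N4-H4 breaks and N7-H4 forms. C2 carries a methyl group and the chain with the nitrogen-nitrogen double bond, and these groups stay where they are. C2-N4 rises to a double bond, which gives `[H]/N=N\C(C)=N/[H]`. C9-N7 is drawn as a triple bond in `CC#N` and as a double bond in `[H]/N=C/C`.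

The saddle point and the minima on both sides were optimised at B3LYP-D3(BJ)/def2-SVP in gas phase. Every other level is a single point on those geometries. Three questions are open. How high is the barrier at each level? What is the reaction energy at each level? By how much does each other level stand apart from the level of the geometry?

Take the barrier first. In what comes next, unless something else is named, an energy here is an electronic energy at B3LYP-D3(BJ)/def2-SVP in the gas phase, and a barrier is counted from the separated molecules. The optimised saddle point has a barrier in electronic energy above the separated molecules at B3LYP-D3(BJ)/def2-SVP in the gas phase that comes to 36.0 kcal/mol. The single points come one functional after another, and the level that shares its basis set with the level of the geometry stands at the head of the line. That level yields a barrier in electronic energy above the separated molecules at B3LYP/def2-SVP//B3LYP-D3(BJ)/def2-SVP in the gas phase that comes to 41.0 kcal/mol. The two remaining levels share a second basis set. The first of them gives a barrier in electronic energy above the separated molecules at M06-2X/def2-TZVP//B3LYP-D3(BJ)/def2-SVP in the gas phase that comes to 50.2 kcal/mol. The other one arrives at a barrier in electronic energy above the separated molecules at ωB97M-V/def2-TZVP//B3LYP-D3(BJ)/def2-SVP in the gas phase that comes to 50.9 kcal/mol.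

Now the two sides of the step, taken in the same order of levels. The optimised minima have a reaction energy in electronic energy between the separate, relaxed molecules of the two sides at B3LYP-D3(BJ)/def2-SVP in the gas phase that comes to 15.1 kcal/mol. The first single point brings a reaction energy in electronic energy between the separate, relaxed molecules of the two sides at B3LYP/def2-SVP//B3LYP-D3(BJ)/def2-SVP in the gas phase that comes to 15.0 kcal/mol. The next line holds a reaction energy in electronic energy between the separate, relaxed molecules of the two sides at M06-2X/def2-TZVP//B3LYP-D3(BJ)/def2-SVP in the gas phase that comes to 18.9 kcal/mol. The last single point brings a reaction energy in electronic energy between the separate, relaxed molecules of the two sides at ωB97M-V/def2-TZVP//B3LYP-D3(BJ)/def2-SVP in the gas phase that comes to 17.6 kcal/mol.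

That leaves the third question, the distance of each level from the level of the geometry, again in the same order. Going from B3LYP-D3(BJ)/def2-SVP to B3LYP/def2-SVP//B3LYP-D3(BJ)/def2-SVP, in electronic energy in the gas phase, raises the barrier, counted from the separated molecules, by 5.0 kcal/mol. For the second single point, going from B3LYP-D3(BJ)/def2-SVP to M06-2X/def2-TZVP//B3LYP-D3(BJ)/def2-SVP, in electronic energy in the gas phase, raises the barrier, counted from the separated molecules, by 14.2 kcal/mol. For the third, going from B3LYP-D3(BJ)/def2-SVP to ωB97M-V/def2-TZVP//B3LYP-D3(BJ)/def2-SVP, in electronic energy in the gas phase, raises the barrier, counted from the separated molecules, by 14.9 kcal/mol.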